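Take the step as drawn: `Cc1cc(-c2c(F)cc3c(=O)c(Cc4c(O)cc(O)[c:9]c4OC[CH:8]=[CH2:4])cn(C4CC4)c3c2F)cc(C)n1>>Cc1cc(-c2c(F)cc3c(=O)c(Cc4c(O)cc(O)[c:9]5c4OC[C@H:8]5[CH2:4])cn(C4CC4)c3c2F)cc(C)n1`. On the left, C9 is a ring carbon that bears neither hydrogen nor substituent. On one side of it stands a ring carbon with a hydroxyl group, and on the other side stands the ring carbon that carries the allyl ether oxygen. C8 is the inner alkene carbon of that allyl group, joined to the methylene next to the oxygen, and C4 is the terminal methylene. One bond forms, C8-C9, and the C4-C8 double bond becomes a single bond.

The change drawn is a closure of a five-membered ring by an aryl radical onto an allyl group.

The forecaster reasoned that an aryl radical would be very reactive and that the new carbon-carbon bond would be far stronger than the lost pi bond. It expected a strong release of energy and an early transition state. The forecaster thought the short tether would exact a price and that twisting the allyl group toward the radical would add to the barrier. It expected the C8-C9 bond to be long at an early transition state, though the short tether should compress it slightly.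

Now the transition state itself. The forming bond shows C8-C9 at 2.33 Å at the transition state, and the finished ring has C8-C9 measuring 1.51 Å at the product end. The blind guess of 2.28 Å for C8-C9 at the transition state is 0.05 Å shorter than the calculated value. The old alkene bond shows C4-C8 at 1.32 Å at the reactant end of the path, then a C4-C8 distance of 1.34 Å at the saddle point, then a C4-C8 distance of 1.48 Å at the path's product end.

How high is the climb? Counting starts at the path's first minimum, in gas-phase electronic energy. OrbMol v2 (a neural network potential) supplied the energies and geometries. The step needs a 1.9 kcal/mol barrier. On the height of the climb, the blind forecast of 5.5 kcal/mol for the barrier lies 3.6 kcal/mol over the calculated value. The step closes with a -36.8 kcal/mol reaction energy between the two end minima. One starting conformer stands behind the barrier. The potential approximates ωB97M-V/def2-TZVPD.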